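Which bonds change when the two molecules of this step join, and how far does its computed barrier shift? In `C[CH:6]=[C:1]=O.O=[C:8]=[CH:3]Br>>C[C@@H:6]1[C:1](=O)[C@@H:3](Br)[C:8]1=O`, a methyl group sits on C6 and a bromine atom on C3, and each of these two carbons also carries one hydrogen. The step drawn here, read from left to right, is a [2+2] cycloaddition of two ketenes to a cyclobutane-1,3-dione. One molecule, `C[CH:6]=[C:1]=O`, is methylketene: C6 is double-bonded to C1, and C1 is double-bonded to oxygen. The other, `O=[C:8]=[CH:3]Br`, is bromoketene, with C3 double-bonded to C8 and C8 double-bonded to oxygen. On the way to `C[C@H:6]1[C:8](=O)[C@H:3](Br)[C:1]1=O`, C6-C8 forms and C1-C3 forms, each new bond joining the end carbon of one molecule to the central carbon of the other. C6-C1 drops to a single bond, and C3-C8 drops to a single bond. In the four-membered ring of the product, C1 and C8 are separated by C6 on one side and C3 on the other. Every barrier here is an electronic energy at B3LYP-D3(BJ)/def2-SVP; the structures are the gas-phase ones throughout, and a solvent model is laid on them in single-point calculations; a barrier is counted from the separated molecules. For this step the calculation gives a barrier of 9.0 kcal/mol in the gas phase and of 4.5 kcal/mol in a conductor-like polarizable continuum model of toluene, and the shift is -4.5 kcal/mol. Taking the 51 counted steps of the class together, a median shift of -2.5 kcal/mol is found, and a span of -3.5 kcal/mol to -1.7 kcal/mol for eight of ten; this step is not one of the counted; it lies below that span. With a further step of the class in view, take 2.5 kcal/mol off the value in the gas phase, and the result estimates that step's barrier in the conductor-like model of toluene, the margin being 1.0 kcal/mol, the span's greatest distance from the median; no error of a continuum model is in that margin, only the spread of the shift. Worked through for this step, 9.0 kcal/mol less 2.5 kcal/mol equals 6.5 kcal/mol, and the calculation in the conductor-like model of toluene has 4.5 kcal/mol; the gap, 2.0 kcal/mol, lies outside the margin; without the 2.5 kcal/mol of the rule the gap is 4.5 kcal/mol.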